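A: Start from the drawing, `c1cc([C:4](=[CH2:1])/[CH:6]=[CH:5]\[CH3:3])ccn1`. C4 carries the pyridyl ring and the terminal methylene C1. C4 is bonded to C6, C6 to C5, and C5 bears the methyl carbon C3, from which H3 is taken.

B: And in `c1cc(/[C:4]([CH3:1])=[CH:6]/[CH:5]=[CH2:3])ccn1`?

A: The former H3 sits on C1, which has become a methyl group on C4. H3-C3 breaks and H3-C1 forms. C4-C1 drops to a single bond and C6-C4 rises to a double bond. C5-C6 drops to a single bond and C3-C5 rises to a double bond. The pyridyl ring stays on C4 throughout.

B: One hydrogen passes from one end of the carbon chain to the other. How high is the saddle point, and how many different numbers can be quoted for it?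

A: A convention has to come before any number: what follows is electronic energy at ωB97M-V/def2-TZVP on geometries from B3LYP-D3(BJ)/def2-SVP in the gas phase wherever nothing else is named, with each barrier counted from the reactant at its lowest located minimum. On that footing the hydrogen shift has a barrier of 36.8 kcal/mol in electronic energy above the reactant at its lowest located minimum at ωB97M-V/def2-TZVP//B3LYP-D3(BJ)/def2-SVP in the gas phase.

B: What comes next?

A: Zero-point energy is the vibrational energy that a molecule keeps even in its lowest vibrational state. With it included, the calculation finds a barrier of 34.3 kcal/mol in electronic energy with zero-point energy above the reactant at its lowest located minimum at ωB97M-V/def2-TZVP//B3LYP-D3(BJ)/def2-SVP in the gas phase.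

B: And with the thermal terms?

A: The next kind is a barrier of 33.5 kcal/mol in enthalpy above the reactant at its lowest located minimum at ωB97M-V/def2-TZVP//B3LYP-D3(BJ)/def2-SVP in the gas phase. As for the size of that step, going from electronic energy to enthalpy at B3LYP-D3(BJ)/def2-SVP in the gas phase lowers the barrier, counted from the reactant at its lowest located minimum, by 3.3 kcal/mol.

B: What follows in the series?

A: For the same saddle point one obtains a barrier of 35.3 kcal/mol in free energy (harmonic, 1 atm) above the reactant at its lowest located minimum at ωB97M-V/def2-TZVP//B3LYP-D3(BJ)/def2-SVP in the gas phase.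

B: Does the standard state alter it in a step with one reactant and one product?

A: With the other standard state the computed value is a barrier of 35.3 kcal/mol in free energy (harmonic, 1 M) above the reactant at its lowest located minimum at ωB97M-V/def2-TZVP//B3LYP-D3(BJ)/def2-SVP in the gas phase.

B: One treatment is still open. What does it do?

A: On that point, going from electronic energy to free energy (low modes after Grimme, 1 atm) at B3LYP-D3(BJ)/def2-SVP in the gas phase lowers the barrier, counted from the reactant at its lowest located minimum, by 1.7 kcal/mol.

B: And the resulting number?

A: The hydrogen shift then shows a barrier of 35.0 kcal/mol in free energy (low modes after Grimme, 1 M) above the reactant at its lowest located minimum at ωB97M-V/def2-TZVP//B3LYP-D3(BJ)/def2-SVP in the gas phase.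

B: Now keep the geometries and change the method. What does each give?

A: Side by side, keeping the structures of the saddle point and of the minima on both sides as B3LYP-D3(BJ)/def2-SVP gave them, the barrier in electronic energy above the reactant at its lowest located minimum in the gas phase is 32.6 kcal/mol at B3LYP-D3(BJ)/def2-SVP, 34.0 kcal/mol at B3LYP-D3(BJ)/6-31G(d), 30.8 kcal/mol at PBE0-D3(BJ)/def2-SVP, 36.4 kcal/mol at ωB97X-D/6-311+G(d,p) and 36.8 kcal/mol at ωB97M-V/def2-TZVP.

B: And each shift against the method that produced the geometry?

A: Taking them one by one, set against B3LYP-D3(BJ)/def2-SVP, B3LYP-D3(BJ)/6-31G(d)//B3LYP-D3(BJ)/def2-SVP raises the barrier, counted from the reactant at its lowest located minimum, by 1.4 kcal/mol, both in electronic energy in the gas phase. Next, set against B3LYP-D3(BJ)/def2-SVP, PBE0-D3(BJ)/def2-SVP//B3LYP-D3(BJ)/def2-SVP lowers the barrier, counted from the reactant at its lowest located minimum, by 1.8 kcal/mol, both in electronic energy in the gas phase. Finally, set against B3LYP-D3(BJ)/def2-SVP, ωB97X-D/6-311+G(d,p)//B3LYP-D3(BJ)/def2-SVP raises the barrier, counted from the reactant at its lowest located minimum, by 3.8 kcal/mol, both in electronic energy in the gas phase.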